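Which bonds have to be made and broken between the labelled atoms of `C[C:3]#[N+:8][CH-:6]/[C:7](C)=[N:1]/c1ccc(F)cc1>>C[c:3]1[n:8][cH:6][c:7](C)[n:1]1-c1ccc(F)cc1`? The step drawn here, read from left to right, is a ring closure of a C-imidoyl nitrile ylide to an imidazole.

C3-N1 is the one new bond on the product side. No pair of atoms bonded on the left comes apart on the right.

What is the molecule on the left? It is an open chain that runs from C3 through N8, C6 and C7 to N1. C3-N8 is a triple bond, and N8 bears a positive formal charge. The negative formal charge stands on C6, which carries one hydrogen. C7 and N1 are joined by a double bond.

What sits at the reacting atoms? C3 carries a methyl group, and C7 carries a second one. N1 carries a phenyl ring with fluorine in the para position.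

What is the molecule on the right? It is a neutral five-membered ring with two nitrogens, and both formal charges are gone.

What becomes of the bonds in the chain? C3-N8 drops to a double bond, C6-C7 rises to a double bond, and C7-N1 drops to a single bond.

The geometries come from B3LYP-D3(BJ)/def2-SVP and stay the same at both levels; the comparison is of electronic energies in the gas phase; each reaction energy is taken between the reactant and the product, each at its lowest located minimum. At B3LYP/def2-SVP this step's reaction energy is -54.3 kcal/mol; at B3LYP-D3(BJ)/def2-SVP it is -56.9 kcal/mol: a shift of -2.6 kcal/mol. For this class (43 counted steps), the same change of level shifts the reaction energy by -2.1 kcal/mol in the median, by -2.8 kcal/mol to -0.8 kcal/mol in eight of ten; among those counted, this step lies inside that span. For a further step in this class, the class's rule gives its reaction energy at B3LYP-D3(BJ)/def2-SVP as the one at B3LYP/def2-SVP less 2.1 kcal/mol, give or take 1.3 kcal/mol, that span's farthest reach from its median; such a margin covers the move from one level to the other and says nothing of the error left at the second. On this step: -54.3 kcal/mol less 2.1 kcal/mol gives -56.4 kcal/mol, where B3LYP-D3(BJ)/def2-SVP gives -56.9 kcal/mol; the difference, 0.5 kcal/mol, is inside the margin. This step's reaction energy is better taken from ωB97M-V/def2-TZVP, which on the same geometries gives -64.3 kcal/mol.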